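`CS/[CH:1]=[CH:6]/[C:4](C)=[CH2:2].C[C:8]#[C:7]C#N>>CS[C@@H:1]1[CH:6]=[C:4](C)[CH2:2][C:7](C#N)=[C:8]1C`

`CC/[CH:1]=[CH:6]/[C:4](C)=[CH2:2].C[C:8]#[C:7]C#N>>CC[C@@H:1]1[CH:6]=[C:4](C)[CH2:2][C:7](C#N)=[C:8]1C`

The two reactions shown share their class: either one, taken from left to right as drawn, is a Diels-Alder reaction with an alkyne as the dienophile.

Same in both: the left-hand side pairs a substituted diene with one alkyne. The alkyne's triple bond runs between C7 and C8, with a cyano group on C7 and a methyl group on C8. The diene has double bonds at C1-C6 and C2-C4, linked through C4-C6, with a methyl group on C4 and C2 as its methylene end. The right-hand side is one molecule with a six-membered ring of C1, C6, C4, C2, C7 and C8.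

What the product has and the left-hand side lacks: the new bonds C2-C7 and C1-C8. C2-C4 and C6-C1 each drop to a single bond, C4-C6 rises to a double bond, and C7-C8 drops to a double bond.

The changed group is the one on C1: a methylthio group, attached through sulfur, in the methylthio member, and an ethyl group, attached through carbon, in the ethyl member. On the left it sits on a diene terminus. On the right it sits on the same atom, now a ring carbon bonded to C8 and C6 and carrying one hydrogen. On both sides, then, the group stands directly on an atom whose bonds change.

Right-hand side less left-hand side, taken between the separate, relaxed molecules of the two sides: that is either member's reaction energy; lower means further towards the negative; at 1.0 kcal/mol or less apart, two reaction energies are too close to call; the four numbers rest on the structures optimised in the gas phase; neither the kind of energy nor the level changes: each number is an electronic reaction energy at B3LYP-D3(BJ)/def2-SVP.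

In the gas phase, -65.1 kcal/mol is computed as the reaction energy of the methylthio member, -62.4 kcal/mol as that of the ethyl member, so that the methylthio member lies 2.7 kcal/mol lower.

The methylthio member's reaction energy in a conductor-like polarizable continuum model of toluene amounts to -64.1 kcal/mol, the ethyl member's to -61.7 kcal/mol; the methylthio member's reaction energy is the lower of the two, by 2.4 kcal/mol.

On paper, the ethyl member's reaction forwards and the methylthio member's backwards add up to an exchange, whose energy is the ethyl member's reaction energy less the methylthio member's.

The methylthio member's reaction energy shifts by +1.0 kcal/mol between the gas phase and the conductor-like model of toluene; the ethyl member's shifts by +0.7 kcal/mol; the difference was +2.7 kcal/mol and becomes +2.4 kcal/mol: a change of 0.3 kcal/mol.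

From 157 reactions of this class 112 pairs were formed and counted: the median sizes are 0.5 kcal/mol for the shift of a reaction energy and 0.2 kcal/mol for the change of a difference; in eight pairs out of ten the change stays at 0.4 kcal/mol or less; 92 pairs can be ranked in the gas phase, and in the conductor-like model of toluene the ranking is unchanged in 87, reversed in none and lost, as too close, in 5; the pairs counted for the class include this pair.

For a pair of the class that was not counted, the difference in the conductor-like model of toluene can be put equal to the one in the gas phase, a rule that is off by 0.4 kcal/mol or less eight times out of ten; the ranking is kept in 87 of 92 ranked pairs; single reaction energies are shifted at least twice as much, 0.5 kcal/mol against 0.2 kcal/mol in the median; the 0.4 kcal/mol reflects how the differences scatter, not how accurate the continuum model is.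

For this pair the rule is off by 0.3 kcal/mol, a miss within the 0.4 kcal/mol that covers eight pairs in ten; in the gas phase as in the conductor-like model of toluene, the lower reaction energy belongs to the methylthio member.

How often such an estimate holds was counted on some computed cases of the class; for further cases it may hold less often.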